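`CC[C:1](=[O:5])/[C:7](Cl)=[C:2](/C)[O:9][SiH3:4]`

Start with the bonds you have to make and break, O5-Si4 and O9-Si4, and read them off this reaction: `CC[C:1](=[O:5])/[C:7](Cl)=[C:2](/C)[O:9][SiH3:4]>>CC/[C:1]([O:5][SiH3:4])=[C:7](\Cl)[C:2](C)=[O:9]`. The step drawn here, read from left to right, is a 1,5-shift of a silyl group between the two oxygens of a silyl enol ether of a 1,3-dicarbonyl compound. Which is which? O5-Si4 forms and O9-Si4 breaks, so the silyl group, Si4 with its three hydrogens, leaves O9 and ends on O5.

What do you have on the left? An open chain with C1, C7 and C2 in a row. C1 carries an ethyl group and is doubly bonded to O5, a carbonyl, and singly bonded to C7. C7 bears a chlorine atom and is doubly bonded to C2. C2 bears a methyl group and is singly bonded to O9, and O9 bears Si4.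

And on the right? C1 still carries its ethyl group, but O5 is now singly bonded to it and bears Si4, and C1 is doubly bonded to C7. C7 still bears the chlorine atom and is singly bonded to C2. C2 still bears its methyl group and is doubly bonded to O9, now a carbonyl oxygen.

What does that ask of the bonds along the chain? O5-C1 drops to a single bond. C1-C7 rises to a double bond. C7-C2 drops to a single bond. C2-O9 rises to a double bond. Read from O5 to O9, the double bonds trade places.

Which groups stand at the reacting atoms, then? O5 is attached to C1, which bears the ethyl group; O9 is attached to C2, which bears the methyl group; and the chlorine atom stands on C7, the carbon between C1 and C2, which carries no hydrogen. How do the two sides differ, when each has one silicon-oxygen bond, one carbonyl and one carbon-carbon double bond with chlorine on it? On the left the silyl group stands on the oxygen of the carbon with the methyl group; on the right it stands on the oxygen of the carbon with the ethyl group.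

Counted from the minimum at the reactant end of the path, the energies are electronic, at B3LYP-D3(BJ)/def2-SVP in the gas phase; how far a bond has come is measured by the share made of its change in Wiberg bond order from end to end of the path. 5.0 kcal/mol is the barrier, +0.6 kcal/mol the reaction energy. The saddle point in numbers: O5-Si4 1.90 Å (bond order 0.47) and O9-Si4 1.90 Å (bond order 0.47). 51%: so far, on the mean, the two forming and breaking bonds have come at the saddle point; over 49 steps of the class, computed alike, the median is 50%, and the middle eight tenths run from 49% to 50%: this step lies at the upper edge of that span, within a point of its end. These steps split at their median reaction energy, +0.7 kcal/mol: the less uphill half has its saddle points at a median of 50%, the other half at 50%: within a point of each other: in this class the two halves do not part; this step is of the less uphill half. Three classes, computed alike and ordered by their median reaction energies, each with that median and, behind it, the median of how far the bonds have come at its saddle points: a 1,3-dipolar cycloaddition of an azomethine ylide to an alkyne, 131 steps: -67.7 kcal/mol, 20%; a concerted [3,3] rearrangement of an O-allylic thiono compound to the S-allylic thiolo compound, 205 steps: -11.7 kcal/mol, 42%; this step's class, 49 steps: +0.7 kcal/mol, 50%. In this step's class the bonds have come within one point of the class's median in eight of ten or more of the steps: so much to allow for on a next step of the class.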